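Which bonds have to go in `C[C@@:3]12[N:2]=[N:1][C@@H:11]([N:7]=[N:10]1)[C:8](CO)=[C:4]2C>>C[c:3]1[n:2][n:1][cH:11][c:8](CO)[c:4]1C.[N:7]#[N:10]`, and what is each molecule on the two sides?

No bond has to be made between separate atoms; two have to break, C3-N10 and N7-C11. As drawn, from left to right, this step is a retro-Diels-Alder loss of dinitrogen from the bicyclic adduct of an azine and an alkyne.

In the reactant, three two-atom bridges span the bridgehead carbons C3 and C11: one of the nitrogens N1 and N2, one of the nitrogens N7 and N10, and one of the carbons C4 and C8, each bridge drawn with a double bond. The bridgehead C3, one end of a breaking bond, carries a methyl group, and the bridgehead C11, an end of the other, carries a hydrogen; on the carbon bridge, C4 bears a second methyl group and C8 a hydroxymethyl group.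

With C3-N10 and N7-C11 gone, the bridge of N7 and N10 stands free as dinitrogen, in which N10-N7 rises to a triple bond. The two remaining bridges make up the other product, a six-membered ring of four carbons and two adjacent nitrogens, N1 and N2. In that ring C3-N2, C11-N1, C3-C4 and C11-C8 gain double-bond character. N1-N2 and C4-C8, double in the reactant, stand in the product as two of six ring bonds drawn alike.

Both reaction energies are taken between the separate, relaxed molecules of the two sides, the reactant side's energy being taken off the product side's; the level is B3LYP-D3(BJ)/def2-SVP in the gas phase, for geometries and harmonic frequencies too; throughout this class one molecule becomes two; each species counts as an ideal gas at 1 atm, 298.15 K. The electronic reaction energy of this step, -58.2 kcal/mol, becomes -71.6 kcal/mol in free energy: the correction amounts to -13.4 kcal/mol. By itself the entropy term is -12.4 kcal/mol: each of the two products has translation and rotation of its own, where the one reactant had a single share; beside the entropy term stands -1.0 kcal/mol of zero-point energy and thermal enthalpy. Whatever the class, over 8,144 computed steps in which one molecule becomes two, the largest with 24 non-hydrogen atoms, around a median of -15.1 kcal/mol, four in five of the corrections lie from -17.1 kcal/mol to -13.3 kcal/mol; without a class to go by, the estimate is the electronic reaction energy less 15.1 kcal/mol, give or take 2.0 kcal/mol. The margin is too narrow for some kinds of splitting, though, which take off about 18 kcal/mol. For the 44 steps counted in this class alone the correction has a median of -13.4 kcal/mol and spans -14.2 kcal/mol to -13.1 kcal/mol in four cases of five; this step's own correction lies inside that range. The class's rule gives a further step's reaction energy in free energy as its electronic reaction energy less 13.4 kcal/mol, give or take 0.8 kcal/mol, that range's farthest reach from its median; a margin here is on the correction alone, not on the reaction energy's own accuracy. For this step the coarser estimate is -73.3 kcal/mol, the computed value -71.6 kcal/mol: 1.7 kcal/mol away, inside the coarser rule's margin of 2.0 kcal/mol. The class's rule on this step: -58.2 kcal/mol less 13.4 kcal/mol gives -71.6 kcal/mol, which is the computed value to the tenth; of the two the class's rule lands nearer.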